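The question is how high the barrier of the step `c1c[c:1]([N+:4]#[C-:5])ccc1C1CC1>>c1c[c:1]([C:5]#[N:4])ccc1C1CC1` lies, how long the two changing bonds are at the transition state, and where on the path that transition state sits.

The forecaster could see the two structures and the bonds that change, and it could see no number of the calculation. In the reactant C1, a carbon of the benzene ring, carries N4, and N4 is triply bonded to the terminal atom C5. N4 bears a formal positive charge and C5 a formal negative one. In the product C1 carries C5, C5 is triply bonded to N4, and neither atom bears a formal charge. Read across the arrow, C1-C5 forms and C1-N4 breaks. Para to the isocyano group the benzene ring bears a cyclopropyl group. This three-membered ring is drawn unchanged on both sides. The step drawn here, read from left to right, is a rearrangement of an isocyanide to a nitrile.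

The forecaster pictured a triangular transition state in which C1 would bridge N4 and C5 while the triple bond between nitrogen and carbon would stay largely intact. It reasoned that an aryl group migrating in this way would have a barrier somewhat below that of an alkyl one, because the pi system of the migrating carbon could support the bridged arrangement. The forecaster judged that the para cyclopropyl group should help only marginally, since it would stand too remote from the reacting atoms to change the picture. It reasoned that the barrier should land in the range it assigned to this class, and that the energy released in forming the nitrile would leave that height largely untouched. The forecaster expected C1-C5 to be quite long in the triangle, stretched well beyond its product value. It expected C1-N4 to be stretched moderately from its reactant value. The forecaster concluded that the two distances would be nearly equal and that the transition state would be central.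

Now the energy of the step. What follows is electronic energy at ωB97M-V/def2-TZVP on geometries from B3LYP-D3(BJ)/def2-SVP in the gas phase wherever nothing else is named, with each barrier counted from the reactant at its lowest located minimum. The climb to the saddle point comes out as a barrier of 37.0 kcal/mol in electronic energy above the reactant at its lowest located minimum at ωB97M-V/def2-TZVP//B3LYP-D3(BJ)/def2-SVP in the gas phase. The blind forecast of 37.0 kcal/mol for the barrier in electronic energy above the reactant at its lowest located minimum at ωB97M-V/def2-TZVP//B3LYP-D3(BJ)/def2-SVP in the gas phase is exactly the calculated value and counts as a hit. The balance of the whole step is a -20.2 kcal/mol reaction energy in electronic energy between the separate, relaxed molecules of the two sides at ωB97M-V/def2-TZVP//B3LYP-D3(BJ)/def2-SVP in the gas phase.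

The lengths come next. For the breaking bond the optimised structures give C1-N4 at 1.38 Å at the reactant end of the path and C1-N4 at 1.80 Å at the transition state. The forecast of 1.80 Å for C1-N4 is exactly the calculated value and counts as a hit. For the new bond the computed path gives C1-C5 at 1.43 Å at the product end of the path and C1-C5 at 1.63 Å at the transition state. The forecast of 1.85 Å for C1-C5 is 0.22 Å longer than the calculated value.

What remains is the position of the saddle point. The path runs in one stage. By bond order is meant the Wiberg bond order in the IAO basis, by charge the IAO charge, at B3LYP-D3(BJ)/def2-SVP. Of the three reacting atoms, N4 has -0.10 e on N4 at the reactant end of the path and -0.17 e on N4 at the transition state. C5 has -0.08 e on C5 at the reactant end of the path and -0.07 e on C5 at the transition state. C1 has 0.08 e on C1 at the reactant end of the path and 0.09 e on C1 at the transition state. The two changing bonds stand at a C1-C5 bond order of 0.70 and a C1-N4 bond order of 0.44. C1-C5 has covered 63% of the way to its product bond order. C1-N4 has covered 60% of the way to its product bond order. The two forming and breaking bonds have made 62% of their change in bond order on average. The blind forecast that the transition state would be central does not hold: the saddle point is late.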